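`CC[C:1]#[N+:5][CH2-:6].C[Si](C)(C)[C:9]#[CH:8]`

Right, the structures. On one side I have a chain: an ethyl group on C1, C1 joined by a triple bond to N5, and N5 joined to C6. N5 carries the positive charge. C6 is a methylene end and carries the negative charge. On the other side I have a terminal alkyne: a trimethylsilyl group on C9, one hydrogen on C8, and a triple bond between C9 and C8. The reaction as drawn is `CC[C:1]#[N+:5][CH2-:6].C[Si](C)(C)[C:9]#[CH:8]>>CC[C:1]1=[N:5][CH2:6][CH:8]=[C:9]1[Si](C)(C)C`.

The step drawn here, read from left to right, is a 1,3-dipolar cycloaddition of a nitrile ylide to an alkyne.

Now the bookkeeping. In the drawn product C1 is bonded to C9, and C6 is bonded to C8. Two bonds form, C1-C9 and C6-C8. The ring drawn on the right has five atoms. The ethyl group stays on C1, and the trimethylsilyl group stays on C9. These two groups now sit on neighbouring ring atoms. C8 keeps its hydrogen. C9-C8 is drawn triple on the left and double on the right. C1 and N5 are joined by a double bond on the right, and C6 is a plain methylene group between N5 and C8. The formal charges are gone from the drawn product. Every atom on the left stands on the right, and nothing leaves. That settles what is drawn, and I move on to the calculation.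

I fix the terms now. The setting, unless another is named: electronic energy, B3LYP-D3(BJ)/def2-SVP, the gas phase; a barrier is measured from the complex of the two partners. By bond order is meant the Wiberg bond order in the IAO basis.

How high is the barrier? The calculation gives a 7.0 kcal/mol barrier at B3LYP-D3(BJ)/def2-SVP in the gas phase, in electronic energy, above the complex of the two partners. Beside it stands an 8.6 kcal/mol barrier at ωB97M-V/def2-TZVP//B3LYP-D3(BJ)/def2-SVP in the gas phase, in electronic energy, above the complex of the two partners.

Now to the path itself, from the reactant end. I take C1 with C9, then C6 with C8. At 25% of the stretch of the path in which the bonds change the electronic energy at B3LYP-D3(BJ)/def2-SVP in the gas phase is 7.0 kcal/mol above the complex of the two partners, with C1-C9 at 2.61 Å (bond order 0.18), C6-C8 at 2.35 Å (0.25).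

Where does the transition state lie? 25% of the stretch of the path in which the bonds change lies before the transition state. Early or late is judged here by the bond orders: on average the two forming bonds have come 20% of their way at the transition state (early under 40%, late over 60%), which makes it early; the place on the way, in per cent of the stretch, is a second measure. The path has a single stage.

I go on along the path and take the same four atoms again: C1, C9, C6 and C8. At 97% of the stretch of the path in which the bonds change the electronic energy at B3LYP-D3(BJ)/def2-SVP in the gas phase is 60.1 kcal/mol below the complex of the two partners, with C1-C9 at 1.73 Å (bond order 0.94), C6-C8 at 1.51 Å (1.01). The path goes on beyond the point at 97% of that stretch: the energy there is still 23.2 kcal/mol above the minimum at the product end of the path. The step has a reaction energy of -83.3 kcal/mol at B3LYP-D3(BJ)/def2-SVP in the gas phase, in electronic energy, between the minima at the two ends of the path.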